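With `COc1ccccc1-[n:7]1[n:9][cH:6][n:1][n:4]1>>COc1ccccc1[N-:7][N+:9]#[CH:6].[N:1]#[N:4]` on the board, the forecaster pictured two ring bonds going at once. The step drawn here, read from left to right, is a loss of dinitrogen from a 2-substituted tetrazole to a nitrile imine.

Let us read the drawing slowly. The ring holds five atoms, four nitrogens and one carbon, in the order N7, N9, C6, N1, N4. N7 carries an aryl ring whose methoxy group stands next to the point of attachment, and C6 carries the one ring hydrogen. C6-N1 and N7-N4 break, N1 and N4 leave as dinitrogen, and N7, N9 and C6 stay with the aryl group.

The forecaster expected the products to lie above the tetrazole in electronic energy, since it judged the nitrile imine a high-energy dipole. It reasoned that the aryl group would help by spreading the negative charge developing on N7. It thought the methoxy group a mild donor that would slightly destabilise that nitrogen, and it concluded that the group would leave the barrier almost untouched. With only hydrogen on C6, no extra stabilisation should reach the carbon terminus.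

Then come the two lengths. The forecaster mistakenly judged C6-N1 the weaker of the two ring bonds, reasoning that its cleavage would begin to build the triple bond at C6 and leave charge on nitrogen, though in such a tetrazole the weaker is the nitrogen-nitrogen bond, N7-N4. It expected N7-N4 to stretch less than C6-N1, since that cleavage would place negative charge on the aryl-bearing N7. The forecaster reasoned that an energy profile of that shape would put the transition state midway along the path, and it called the transition state central.

Now we turn to the calculation. It locates a transition state with a single imaginary frequency of 477i cm-1. C6-N1 makes up 93% of the stretching of the two breaking bonds in the imaginary mode, and N7-N4 makes up 7% of the stretching of the two breaking bonds in the imaginary mode.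

On the board goes C6-N1 measuring 1.35 Å at the reactant end of the path, and beside it C6-N1 measuring 1.77 Å at the transition state. The forecast of 2.15 Å for C6-N1 turned out 0.38 Å too long.

For the other breaking bond the computed structures give N7-N4 measuring 1.34 Å at the reactant end of the path, then N7-N4 measuring 2.25 Å at the transition state. The forecast of 1.95 Å for N7-N4 turned out 0.30 Å too short.

Now we ask how much bonding each ring bond keeps at this point. The bond orders are of Wiberg's kind, in the IAO basis and the charges are IAO charges, at B3LYP-D3(BJ)/def2-SVP. We write down the comparison plainly: the bond order of C6-N1 at the transition state, 0.55, is larger than that of N7-N4, 0.27. Two other bonds join the list, with a C6-N9 bond order of 1.90 at the transition state and an N4-N1 bond order of 2.53. C6-N1 has covered 60% of the way to its product bond order, and N7-N4 has covered 79% of the way to its product bond order. The two breaking bonds have made 69% of their change in bond order on average. The calculation also gives a synchronicity of 0.86 at the transition state. The blind forecast that the transition state would be central does not hold: the transition state is late. The path runs in two stages through a single transition state, with no minimum between them.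

We come at last to the energies. Here the level is ωB97M-V/def2-TZVP//B3LYP-D3(BJ)/def2-SVP in the gas phase, energies are told in electronic energy and a barrier is measured from the minimum at the reactant end of the path, save where something else is named. For the whole step the calculation gives a reaction energy of 20.5 kcal/mol between the minima at the two ends of the path, in electronic energy at ωB97M-V/def2-TZVP//B3LYP-D3(BJ)/def2-SVP in the gas phase. The climb comes out as a 47.4 kcal/mol barrier above the minimum at the reactant end of the path, in electronic energy at ωB97M-V/def2-TZVP//B3LYP-D3(BJ)/def2-SVP in the gas phase. The blind forecast of 38.0 kcal/mol for the barrier in electronic energy above the minimum at the reactant end of the path at ωB97M-V/def2-TZVP//B3LYP-D3(BJ)/def2-SVP in the gas phase turned out 9.4 kcal/mol too low.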